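Start with the bonds that have to be made and broken, and read them by their atom labels off this drawing: `Fc1c(F)c(F)c([C:4]([CH:5]=[CH2:7])=[N+:3]=[N-:6])c(F)c1F>>Fc1c(F)c(F)c([C:4]2=[CH:5][CH2:7][N:6]=[N:3]2)c(F)c1F`. As drawn, from left to right, this step is a 1,5-electrocyclisation of a vinyldiazo compound to a 3H-pyrazole. What do you have on the left? One open-chain molecule, `[CH2:7]=[CH:5][C:4](=[N+:3]=[N-:6])c1c(F)c(F)c(F)c(F)c1F`. Its diazo group stands on C4, with a formal positive charge on the inner nitrogen N3 and a formal negative charge on the terminal nitrogen N6. Its vinyl group stands on C4 as well, with C5 doubly bonded to the methylene end, C7. Follow the chain through these atoms and you read C7, C5, C4, N3, N6, with C7 and N6 as its two ends. And on the right? One neutral molecule, `Fc1c(F)c(F)c([C:4]2=[CH:5][CH2:7][N:6]=[N:3]2)c(F)c1F`, which contains a ring of five atoms. Which bond is new? C7-N6 forms, joining the two ends of the chain, so the ring closes. Which bond is gone? The drawing marks none as broken, and no atom leaves. What becomes of the vinyl double bond? C7-C5 drops to a single bond, and C5-C4 rises to a double bond, while C4-N3 drops to a single bond. What about the formal charges on N3 and N6? You will find neither of them on the product side. Now look at what sits at the reacting carbons. C4 bears a pentafluorophenyl ring, with fluorine on all five of that ring's free positions; C5 carries one hydrogen, and C7 carries two. Everything here is at B3LYP-D3(BJ)/def2-SVP in the gas phase, the geometries and harmonic frequencies too; throughout this class one molecule becomes another; a reaction energy here is the product side's energy less the reactant side's, taken between the reactant and the product, each at its lowest located minimum; free energies are for ideal gases at 298.15 K, each species at 1 atm. The electronic reaction energy of this step, -7.3 kcal/mol, becomes -5.2 kcal/mol in free energy: the correction amounts to +2.1 kcal/mol. The number of molecules stays the same, so translation and nearly all rotation carry over: the entropy term alone comes to +1.8 kcal/mol; zero-point energy and thermal enthalpy make up the other +0.3 kcal/mol of the correction. Over all 14,077 computed steps in which one molecule becomes another, whatever their class, none larger than 26 non-hydrogen atoms, the median correction is 0.0 kcal/mol, four in five from -1.7 kcal/mol to +2.8 kcal/mol; for a step whose class is not counted, that gives: the electronic reaction energy as it stands, margin 2.8 kcal/mol. Narrowed to this class (97 counted steps) the median correction is +1.8 kcal/mol and four in five fall between +1.0 kcal/mol and +2.4 kcal/mol; this step's own correction lies inside that range. With the class known, add 1.8 kcal/mol to a further step's electronic reaction energy to get the one in free energy, with a margin of 0.8 kcal/mol, as far as that range reaches from the median; it is the correction's spread that the margin measures: how accurate the reaction energy is at this level is another matter. On this step the coarser rule adds nothing: -7.3 kcal/mol against -5.2 kcal/mol computed, 2.1 kcal/mol apart, inside the coarser rule's margin of 2.8 kcal/mol. The class's rule on this step: -7.3 kcal/mol plus 1.8 kcal/mol gives -5.5 kcal/mol, 0.3 kcal/mol from the computed -5.2 kcal/mol, inside the class's margin of 0.8 kcal/mol; the nearer estimate is the class's. B3LYP-D3(BJ)/def2-SVP puts this step's electronic reaction energy too high: on the same geometries ωB97M-V/def2-TZVP gives -14.4 kcal/mol.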